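At the reactant end of the path, before any bond has started to change, the step stands as `C[n:6]1[n:7][n:1][c:5](-c2ccc(-c3cc(F)cc(F)c3)o2)[n:4]1>>C[N-:6][N+:4]#[C:5]c1ccc(-c2cc(F)cc(F)c2)o1.[N:7]#[N:1]`. The step drawn here, read from left to right, is a loss of dinitrogen from a 2,5-disubstituted tetrazole to a nitrile imine.

The reactant, `C[n:6]1[n:7][n:1][c:5](-c2ccc(-c3cc(F)cc(F)c3)o2)[n:4]1`, holds one five-membered ring of four nitrogen atoms and one carbon atom. Going round it, the atoms run N6, N7, N1, C5, N4 and back to N6, and the step touches all five ring bonds. Two ring atoms carry a substituent. N6 bears a methyl group. C5 bears a furan ring, linked through one of the two furan carbons next to the furan oxygen. The other carbon next to that oxygen carries a phenyl ring with two fluorine atoms, each meta to the link between the two rings. N7, N1 and N4 carry no substituent. N4 stands between the two substituted atoms, bonded to both of them. N7 and N1 stand side by side on the opposite stretch of the ring: N7 is bonded to the methyl-bearing N6, and N1 to the furan-bearing C5.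

Two bonds break, C5-N1 and N6-N7. Each of them joins one atom of the N7-N1 pair to a substituted ring atom, so cutting both opens the ring and sets that pair free. N7 and N1 leave as dinitrogen, `[N:7]#[N:1]`, drawn with a triple bond between them. The three ring atoms that remain make up the open chain of the other product, `C[N-:6][N+:4]#[C:5]c1ccc(-c2cc(F)cc(F)c2)o1`. In that chain, C5 is drawn with a triple bond to N4 and still carries the furan ring. N4 bears a formal positive charge and is bonded to N6. N6 bears a formal negative charge and still carries the methyl group. No bond forms between atoms that were apart in the reactant. The methyl group, the furan ring, the phenyl ring and the fluorine atoms keep their connections on both sides of the arrow. One saddle point lies on the path between this reactant and these two products, and C5-N1 and N6-N7 are the bonds to watch on the way to it. The question for this step is where on the path that saddle point stands.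

A bond's progress is the share made of its change in Wiberg bond order from end to end of the path; the energies, electronic, in the gas phase, at B3LYP-D3(BJ)/def2-SVP, count from the minimum at the reactant end of the path. The barrier comes to 43.8 kcal/mol, the reaction energy to +21.8 kcal/mol. The saddle point in numbers: C5-N1 1.81 Å (bond order 0.52) and N6-N7 2.11 Å (bond order 0.36). The 256 steps of its class, computed alike, have a median of 68% for how far the two breaking bonds have come at the saddle point, and eight of ten lie between 67% and 70%; here it is 67% on the mean: this step lies at the lower edge of that span, within a point of its end. Of these steps the half with a reaction energy of +19.1 kcal/mol or under has its saddle points at a median of 68%, the other half at 68%: within a point of each other: in this class the two halves do not part; this step is of the more uphill half. Its class beside two others computed alike, in the order of their median reaction energies; each gives that median and the median of how far the bonds have come at the saddle points: a diimide reduction of an alkene, 231 steps: -71.4 kcal/mol, 21%; a [2+2] cycloaddition of two ketenes to a 4-alkylidene beta-lactone (the diketene type), 251 steps: -30.7 kcal/mol, 33%; this step's class, 256 steps: +19.1 kcal/mol, 68%. In this step's class the bonds have come within 2 points of the class's median in eight of ten or more of the steps: so much to allow for on a next step of the class.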